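The fluorine of `F[C:4]([CH:2]=[CH2:8])=[CH2:6]` sits on C4, an inner carbon of the diene, and C4 is bonded to the methylene end C6. Its neighbour C2 carries one hydrogen and is bonded to the other methylene end, C8. In `Fc1c(F)c(F)c(C[CH:9]=[O:7])c(F)c1F` the carbonyl carbon C9 bears one hydrogen and a methylene group, and that methylene group leads to a pentafluorophenyl ring; O7 is the carbonyl oxygen.

The two ends of the diene can meet the two ends of the carbonyl in two ways. In the para pairing, C8-C9 and C6-O7 form, as drawn in `F[C:4]([CH:2]=[CH2:8])=[CH2:6].Fc1c(F)c(F)c(C[CH:9]=[O:7])c(F)c1F>>Fc1c(F)c(F)c(C[C@H:9]2[CH2:8][CH:2]=[C:4](F)[CH2:6][O:7]2)c(F)c1F`. In the meta pairing, C6-C9 and C8-O7 form, as drawn in `F[C:4]([CH:2]=[CH2:8])=[CH2:6].Fc1c(F)c(F)c(C[CH:9]=[O:7])c(F)c1F>>Fc1c(F)c(F)c(C[C@@H:9]2[CH2:6][C:4](F)=[CH:2][CH2:8][O:7]2)c(F)c1F`. Either way a six-membered ring containing one oxygen results, C9-O7, C2-C8 and C4-C6 drop to single bonds, and C2-C4 rises to a double bond. Each pairing goes by two names with the same bonds, which gives four paths from the same two molecules: exo para, exo meta, endo para and endo meta.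

The forecaster reasoned that the fluorine on C4 would enlarge the diene coefficient at C6. It reasoned that C6 should pair with the carbonyl carbon C9. The forecaster expected that both meta paths would have barriers below both para paths. The forecaster argued that a dispersive contact between the pentafluorophenyl ring and the diene would place each endo path below its exo partner. The forecaster judged that regiochemistry would count first and the mode of approach second.

The level is ωB97M-V/def2-TZVP//B3LYP-D3(BJ)/def2-SVP in the gas phase, the energies are given in electronic energy and a barrier is counted from the separated molecules, unless something else is named. On the ordering of the four paths, the blind forecast that the barriers would rise in the order the endo meta path, the exo meta path, the endo para path and the exo para path holds: in rising order of the barrier in electronic energy above the separated molecules at ωB97M-V/def2-TZVP//B3LYP-D3(BJ)/def2-SVP in the gas phase: the endo meta path, 23.3 kcal/mol; the exo meta path, 24.7 kcal/mol; the endo para path, 27.0 kcal/mol; the exo para path, 30.3 kcal/mol.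

Behind these barriers stand four transition states, each with the reacting atoms in a ring of six atoms. The optimised exo structures have C8-C9 at 2.08 Å and C6-O7 at 2.03 Å at the transition state of the exo para path, and next to it C6-C9 at 2.07 Å and C8-O7 at 2.04 Å at the transition state of the exo meta path. The optimised endo structures have C8-C9 at 1.99 Å and C6-O7 at 2.06 Å at the transition state of the endo para path, and next to it C6-C9 at 2.03 Å and C8-O7 at 2.07 Å at the transition state of the endo meta path.

Bond orders are Wiberg bond orders in the IAO basis, at B3LYP-D3(BJ)/def2-SVP. On that scale, C8-C9 has covered 46% of the way to its product bond order at the transition state of the exo para path, and C6-O7 has covered 37% of the way to its product bond order. For its meta partner, C6-C9 has covered 48% of the way to its product bond order at the transition state of the exo meta path, and C8-O7 has covered 35% of the way to its product bond order. Among the endo structures, C8-C9 has covered 51% of the way to its product bond order at the transition state of the endo para path, and C6-O7 has covered 36% of the way to its product bond order. At the transition state of the endo para path, C8-C9 is further along than C6-O7. The remaining structure has its own values: C6-C9 has covered 48% of the way to its product bond order at the transition state of the endo meta path, and C8-O7 has covered 34% of the way to its product bond order. As for the place on the path, the transition state is central in all four paths.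

Within the meta pair, the endo meta path is favoured over the exo meta path, of the paths computed. The gap between those two is plain in the calculation: the barrier in electronic energy above the separated molecules at ωB97M-V/def2-TZVP//B3LYP-D3(BJ)/def2-SVP in the gas phase of the exo meta path lies 1.4 kcal/mol above that of the endo meta path. Of the two endo paths, the barrier in electronic energy above the separated molecules at ωB97M-V/def2-TZVP//B3LYP-D3(BJ)/def2-SVP in the gas phase of the endo meta path lies 3.7 kcal/mol below that of the endo para path. Across the exo para and endo meta paths, the barrier in electronic energy above the separated molecules at ωB97M-V/def2-TZVP//B3LYP-D3(BJ)/def2-SVP in the gas phase of the exo para path lies 7.0 kcal/mol above that of the endo meta path.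

Now the products. In rising order of the reaction energy in electronic energy between the separate, relaxed molecules of the two sides at ωB97M-V/def2-TZVP//B3LYP-D3(BJ)/def2-SVP in the gas phase: the endo meta path, -28.9 kcal/mol, and the exo meta path, -28.9 kcal/mol, about the same; the endo para path, -27.0 kcal/mol, and the exo para path, -27.0 kcal/mol, about the same.

Does the reaction energy go along with the barrier here?

Among the four paths, in every pair that differs in both, the lower barrier in electronic energy above the separated molecules at ωB97M-V/def2-TZVP//B3LYP-D3(BJ)/def2-SVP in the gas phase goes with the lower reaction energy between the separate, relaxed molecules of the two sides; in two further pairs the barrier differs though the reaction energy does not.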